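Let us put on the board what the forecaster could see, and what not. It saw the two reactants, `O[CH2:8][OH:7]` and `O=[C:6]=[O:9]`, and the single product, `O=[C:6]([O:9][CH2:8]O)[OH:7]`. It was told which bonds change, and it had none of the calculation's numbers.

We can read the drawings ourselves. In the reactant O7 is a hydroxyl oxygen on C8, and C8 bears a second hydroxyl group. In the product O7 sits on C6 with its hydrogen, and O9 bridges C6 and C8. So C6-O7 forms, C8-O9 forms, and C8-O7 breaks. The reacting atoms C6, O7, C8 and O9 make a ring of four atoms at the transition state.

Now the reasoning toward the guesses. The forecaster reasoned that a whole hydroxyl group shifts from one carbon to the other, with no proton handed over. It expected the approach of O9 to a saturated carbon from the side of the leaving oxygen to be very unfavourable. It also expected a cost for bending the linear reactant, and it thought its oxygen a very weak nucleophile. The forecaster pictured one relief: the second hydroxyl group on C8 could lend a lone pair, so that the carbon fragment would look like a cation beside a developing anion. The transition state should then look like a tight ion pair. Separating charge without a surrounding medium should be costly, so the forecaster expected the barrier to stay high, though lowered by that lone pair. For the position, the forecaster argued that a pi bond would be traded for a sigma bond at little net change in energy, which to the forecaster suggested a central transition state. For the lengths, it expected C6-O7 to be close to a single bond because the anionic fragment should be largely formed, and it expected C8-O7 to be strongly stretched because that bond should be largely broken.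

The energies are electronic energies at B3LYP-D3/TZVP in the gas phase, each side as the set optimised it, each molecule on its own: the energies and the saddle point come from the RGD1 data set, which assigned the saddle point to this reaction with a trained classifier and reports no path followed from it at a DFT level. Ours are the bond orders (Wiberg, IAO basis) and the IAO charges, at B3LYP-D3(BJ)/def2-SVP on the set's geometries.

We take geometry before energy. For the new bond to the carbon of the linear reactant, the optimised saddle point has C6-O7 measuring 1.50 Å at the transition state, with a bond order of 0.76 for C6-O7. On that length, the forecast of 1.55 Å for C6-O7 came out 0.05 Å too long, which counts as a hit. The bond that breaks comes next on the board: the structure shows C8-O7 measuring 2.24 Å, with a bond order of 0.21 for C8-O7. The forecast of 2.05 Å for C8-O7 came out 0.19 Å too short. The next side of the ring is the other new bond, and C8-O7 at the transition state, 2.24 Å, is shorter than C8-O9, 2.41 Å.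

How far has each bond come? In shares of the change, C6-O7 has made 74% of its change in bond order at the transition state, and C8-O7 has made 79% of its change in bond order. For the second new bond, C8-O9 has made 22% of its change in bond order. Over the set, on average the three forming and breaking bonds stand at 58% of their change in bond order. Where that places the saddle point: the blind forecast that the transition state would be central holds: this is a central transition state.

Now the energies. Between the two sides the calculation finds a reaction energy that comes to 2.5 kcal/mol. For the way back we write down a reverse barrier of 59.4 kcal/mol above the product. In the forward direction there is a barrier of 61.9 kcal/mol above the separate reactants. As to this height, the blind forecast of 62.0 kcal/mol for the barrier came out 0.1 kcal/mol too high, which counts as a hit.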